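`C[C:6]1=[C:9](C(F)(F)F)[C:2](=[O:10])[C:8](=[O:1])[N:7]1C`

On first sight of the structures the forecaster thought that this five-membered ring would spit out carbon monoxide. It reasoned that C8 would leave with its oxygen O1 in a cheletropic extrusion. It pictured the nitrogen lone pair pushing into a new imine double bond to C6, and it expected the ring double bond to shift toward C2 so that the carbonyl at C2 would become a ketene.

For my own reference, the reactant is `C[C:6]1=[C:9](C(F)(F)F)[C:2](=[O:10])[C:8](=[O:1])[N:7]1C`, and the products are `C/[N:7]=[C:6](\C)[C:9](=[C:2]=[O:10])C(F)(F)F` and `[C-:8]#[O+:1]`. Going round the ring: N7 carries a methyl group, C8 the oxygen O1, C2 the oxygen O10, C9 the trifluoromethyl group and C6 a methyl group. As drawn, N7-C8 and C8-C2 break, N7-C6 rises to a double bond, C2-C9 rises to a double bond, C8-O1 rises to a triple bond and C9-C6 drops to a single bond.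

The forecaster reasoned that the bond between the two carbonyl carbons would be inherently weak, with no conjugation across it, and that C8-C2 should stretch readily at the transition state. The forecaster argued that N7-C8 would behave as an amide bond strengthened by the nitrogen lone pair, and that it should resist stretching. It judged that losing carbon monoxide would cost energy, but that the conjugated chain gained should keep the barrier in the range of thermal decarbonylations. The forecaster concluded that the transition state would be central.

That is the drawing; now the calculation. What do the two bonds look like before anything moves? The calculation starts from a ring with N7-C8 at 1.40 Å at the reactant end of the path and C8-C2 at 1.57 Å. How far apart do those atoms get? The optimised saddle point has N7-C8 at 2.12 Å at the transition state. The forecast of 1.75 Å for N7-C8 came out 0.37 Å too short. On the carbon-carbon side the same structure has C8-C2 at 2.36 Å. The forecast of 2.05 Å for C8-C2 came out 0.31 Å too short.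

Next question: what is left of the bonding there? By bond order is meant the Wiberg bond order in the IAO basis, by charge the IAO charge, at B3LYP-D3(BJ)/def2-SVP. At the saddle point the two breaking bonds carry an N7-C8 bond order of 0.29 at the transition state and a C8-C2 bond order of 0.19. Along the backbone the same structure has an N7-C6 bond order of 1.74, a C2-C9 bond order of 1.47 and a C9-C6 bond order of 1.08. The two bonds to oxygen stand at a C8-O1 bond order of 2.34 and a C2-O10 bond order of 2.06.

Now the charges around the leaving carbon, each atom at both points. C8 carries 0.38 e on C8 at the reactant end of the path and then 0.16 e on C8 at the transition state. N7 carries -0.15 e on N7 at the reactant end of the path and then -0.23 e on N7 at the transition state. C2 carries 0.31 e on C2 at the reactant end of the path and then 0.47 e on C2 at the transition state.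

Set against the whole change, how far have the bonds come? N7-C8 has covered 75% of the way to its product bond order. C8-C2 has covered 78% of the way to its product bond order. The two breaking bonds have made 77% of their change in bond order on average, with a synchronicity of 0.98 at the transition state. As for where the saddle point sits along the path, the blind forecast that the transition state would be central does not hold: the transition state is late.

Now the energy of the step. What follows is electronic energy at ωB97M-V/def2-TZVP on geometries from B3LYP-D3(BJ)/def2-SVP in the gas phase wherever nothing else is named, with each barrier counted from the minimum at the reactant end of the path. For the overall step the calculation has a 30.5 kcal/mol reaction energy in electronic energy between the minima at the two ends of the path at ωB97M-V/def2-TZVP//B3LYP-D3(BJ)/def2-SVP in the gas phase. Two continuum models of the medium come next. Going from the gas phase to the SMD (solvation model based on density) continuum model of acetonitrile at B3LYP-D3(BJ)/def2-SVP, in electronic energy, raises the barrier, counted from the reactant at its lowest located minimum, by 9.0 kcal/mol. Going from the gas phase to the SMD (solvation model based on density) continuum model of toluene at B3LYP-D3(BJ)/def2-SVP, in electronic energy, raises the barrier, counted from the reactant at its lowest located minimum, by 5.4 kcal/mol. Turning to the height of the saddle point itself, the barrier in electronic energy above the minimum at the reactant end of the path in the gas phase, always with the saddle point and the minima on both sides as optimised at B3LYP-D3(BJ)/def2-SVP, comes to 48.3 kcal/mol at B3LYP-D3(BJ)/def2-SVP, 45.7 kcal/mol at B3LYP-D3(BJ)/6-31G(d), 43.7 kcal/mol at B3LYP-D3(BJ)/def2-TZVP, 44.8 kcal/mol at M06-2X/6-311+G(d,p) and 45.4 kcal/mol at ωB97M-V/def2-TZVP. The blind forecast of 33.0 kcal/mol for the barrier in electronic energy above the minimum at the reactant end of the path at ωB97M-V/def2-TZVP//B3LYP-D3(BJ)/def2-SVP in the gas phase came out 12.4 kcal/mol too low.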